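Which bonds have to be made and broken in `C/[N:1]=[N+:2](\C)[N-:7]C.N#CC[CH:6]=[CH2:8]>>C[N:1]1[N:2](C)[N:7](C)[C@@H:6](CC#N)[CH2:8]1`, and what sits at the reacting atoms? The step drawn here, read from left to right, is a 1,3-dipolar cycloaddition of an azimine to an alkene. Two bonds have to be made: N1-C8, from one end of the azimine to the methylene end of the alkene, and N7-C6, from the other end of the azimine to the alkene carbon that bears the cyanomethyl group. No pair of atoms bonded on the left comes apart on the right. N1-N2 drops to a single bond, and C8-C6 drops to a single bond. The azimine `C/[N:1]=[N+:2](\C)[N-:7]C` is an open chain of three nitrogen atoms, neutral overall, with a formal positive charge on the middle atom N2 and a formal negative charge on the end atom N7; each of the three nitrogens carries one methyl group. The alkene `[CH2:8]=[CH:6]CC#N` has a terminal double bond: C8 bears two hydrogens, and C6 bears one hydrogen. The product `C[N:1]1[CH2:8][C@H:6](CC#N)[N:7](C)[N:2]1C` is one saturated ring of five atoms, three nitrogens in a row and two carbons, and it carries no formal charge. In this ring C6 holds four different groups and is drawn with one definite configuration. A reaction energy is the difference between the separate, relaxed molecules of the two sides; electronic energies in the gas phase are used throughout; one set of geometries, optimised at B3LYP-D3(BJ)/def2-SVP, serves both levels. At B3LYP-D3(BJ)/def2-SVP this step's reaction energy is -34.4 kcal/mol; at ωB97M-V/def2-TZVP it is -37.1 kcal/mol: a shift of -2.7 kcal/mol. Over 232 counted steps of this class, the shift has a median of -1.5 kcal/mol, eight of ten from -2.9 kcal/mol to -0.2 kcal/mol; this step is among those counted and lies inside that span. On a further step of the class, take 1.5 kcal/mol off the value at B3LYP-D3(BJ)/def2-SVP, and the result estimates its reaction energy at ωB97M-V/def2-TZVP; the margin is 1.4 kcal/mol, that span's farthest reach from its median; it is the shift's spread that the margin measures: how near either level comes to the true value is another matter. Worked on this step, -34.4 kcal/mol less 1.5 kcal/mol makes -35.9 kcal/mol; the calculation at ωB97M-V/def2-TZVP has -37.1 kcal/mol; the difference, 1.2 kcal/mol, is inside the margin.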